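`CC(=O)[CH:1]=[N+:3]=[N-:6].COC(=O)[C:4]#[N:5]`

Student: Which bonds change when this diazo compound meets this nitrile, and what can I take from its barrier for a further reaction?

Tutor: The ring of atoms in which the bonds change at the saddle point holds five atoms, C1, N3, N6, N5 and C4, three from one molecule and two from the other, and the reaction as drawn is `CC(=O)[CH:1]=[N+:3]=[N-:6].COC(=O)[C:4]#[N:5]>>COC(=O)[C:4]1=[N:5][N:6]=[N:3][C@H:1]1C(C)=O`. As drawn, from left to right, this step is a 1,3-dipolar cycloaddition of a diazo compound to a nitrile.

Take the diazo compound, `CC(=O)[CH:1]=[N+:3]=[N-:6]`, as drawn. Its reacting chain runs C1, N3, N6. C1 bears one hydrogen and an acetyl group, joined through the carbonyl carbon. C1 is drawn double to N3, and N3 double to N6. N3 carries a formal plus charge, and N6, the end of the chain, carries a formal minus charge.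

The nitrile, `COC(=O)[C:4]#[N:5]`, brings C4 and N5, joined by a triple bond. C4 bears a methyl ester group, joined through its carbonyl carbon. N5 is the terminal atom of this molecule.

Two bonds form. C1-C4 forms between the carbon of the diazo group and the nitrile carbon. N6-N5 forms between the two nitrogen ends. C1-N3 drops to a single bond, and C4-N5 drops to a double bond. N3-N6 is drawn as a double bond on both sides of the arrow.

What is new in the product, `COC(=O)[C:4]1=[N:5][N:6]=[N:3][C@H:1]1C(C)=O`, is a ring of two carbons and three nitrogens, drawn with neither formal charge. C1 now bears its hydrogen, the acetyl group and single bonds to N3 and C4, and it is drawn as a stereocentre. C4 keeps the ester group and bears a double bond to N5.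

Counted from the separated molecules; in this class two molecules meet at the saddle point; all at B3LYP-D3(BJ)/def2-SVP in the gas phase, the geometries and harmonic frequencies too. Zero-point energy is what a molecule's vibrations keep at absolute zero; a barrier takes in its change from starting point to saddle point. In electronic energy 15.5 kcal/mol, with zero-point energy 16.4 kcal/mol: this reaction's correction comes to +0.9 kcal/mol. Over 47 counted reactions of the class: a median of +1.4 kcal/mol, +0.9 kcal/mol to +1.8 kcal/mol for four in five. For a further reaction of the class: its electronic barrier plus 1.4 kcal/mol, margin 0.5 kcal/mol: enough in at least four of five counted reactions. 15.5 kcal/mol plus 1.4 kcal/mol makes 16.9 kcal/mol; computed: 16.4 kcal/mol; the gap, 0.5 kcal/mol, lies inside the margin.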